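`[Pd+:6]([c:2]1c(c(sc1OCCC)C(=O)N1CCC(c2cc(ccc2)CN)CC1)C)(<-[OH:5][B-:1]([c:4]1cccs1)(O)O)<-[P:3](C(C)(C)C)(C(C)(C)C)C`

Next to the metal we read three groups on Pd6: the ring carbon C2 of a substituted thiophene, the phosphorus P3, and the oxygen O5 of a boronate. Let us put the whole step on the board: `[Pd+:6]([c:2]1c(c(sc1OCCC)C(=O)N1CCC(c2cc(ccc2)CN)CC1)C)(<-[OH:5][B-:1]([c:4]1cccs1)(O)O)<-[P:3](C(C)(C)C)(C(C)(C)C)C>>[Pd:6](<-[P:3](C(C)(C)C)(C)C(C)(C)C)([c:4]1sccc1)([c:2]1c(c(C(=O)N2CCC(c3cc(ccc3)CN)CC2)sc1OCCC)C)<-[OH:5][B:1](O)O`. A neural network potential, OrbMol v2, supplied both geometries and energies. Pd6 carries di-tert-butylmethylphosphine through P3. On the thiophene, C2 sits between a carbon with a methyl group and a carbon with a propoxy group; further round the ring, an amide leads to a piperidine that carries an aminomethylphenyl group. Now we turn to B1, which holds O5, hydroxyl groups and a second thiophene ring, attached through C4. That second ring is the group on the move, and the first one stays on Pd6 as a spectator. The step is an aryl transfer from boron to palladium (a transmetalation).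

The drawing leaves us some questions. Where is C4 relative to the metal at the start? The drawing leaves it out, but C4 bridges B1 and Pd6 from the start. How far has the transfer gone at the top of the barrier? Pd6-C4 reads 2.19 Å at the top of the barrier, against 2.34 Å in the starting form and 2.04 Å in the final form. C4-B1 is 1.69 Å in the starting form and 1.88 Å at the top of the barrier. Does boron change shape as it lets go? The sum of the three oxygen-boron-oxygen angles at B1 is 331° in the starting form, 339° at the top of the barrier and 360° in the final form. What do the other bonds on the metal do? Pd6-C2 stays at 1.98 Å throughout. In the starting form Pd6-O5 is 2.15 Å, at the top of the barrier 2.17 Å. At the top of the barrier Pd6-P3 comes to 2.30 Å; it is 2.27 Å in the starting form and 2.38 Å in the final form. How do the groups around Pd6 arrange themselves? At the top of the barrier the four atoms on Pd6 pair off, C4 across from P3 and O5 across from C2. The angle C2-Pd6-C4 moves from 102° through 94° at the top of the barrier to 86°. Our numbers all come from one source. The potential was trained to reproduce ωB97M-V/def2-TZVPD.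

Reading across the arrow, we note that the formal charges on Pd6 and B1 vanish, both thiophene rings end up on the metal, and O5 stays on Pd6, now in boric acid. The bond Pd6-C4 is completed, and C4-B1 is lost. What does the passage cost us? Barriers are measured from the starting minimum and given as gas-phase electronic energy. The path crosses a saddle point 2.2 kcal/mol above the start. Only one starting conformer was followed. Where does it end? The second minimum sits 13.3 kcal/mol below the first. From there we face a return barrier of 15.5 kcal/mol. Only this step of the coupling was computed, starting from the bound boronate.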